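`Br/[CH:7]=[CH:8]/[CH:3]=[CH:1]/COC[CH:6]=[CH2:2]`

A bromine sits on C7, at one end of the chain C7, C8, C3, C1. At the other end, C1 carries a methylene group, and an ether oxygen and a second methylene group lead on to C6. C6 is double-bonded to C2, a methylene end with no substituent. The step as drawn is `Br/[CH:7]=[CH:8]/[CH:3]=[CH:1]/COC[CH:6]=[CH2:2]>>Br[C@@H:7]1[CH2:2][C@@H:6]2COC[C@@H:1]2[CH:3]=[CH:8]1`.

What changes in the bonding? C1-C6 forms and C7-C2 forms. C3-C8 rises to a double bond. C1-C3 drops to a single bond, C8-C7 drops to a single bond, and C6-C2 drops to a single bond. The product `Br[C@H]1C=C[C@H]2COC[C@H]2C1` has a six-membered ring of carbon atoms fused to a five-membered ring that holds the oxygen. On this path the ring fusion at the transition state is cis.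

The step drawn here, read from left to right, is an intramolecular Diels-Alder reaction.

What should the structures alone suggest about the energies? The forecaster judged the bromine to be a weak perturbation of the barrier. It reasoned that the unactivated alkene would get no electronic push and that the proximity enforced by the tether would carry the reaction. The forecaster assumed that folding the tether out of an extended minimum would add a cost to the barrier. For the overall change, the forecaster expected the conversion of two pi bonds into two sigma bonds to be strongly exothermic. It thought the lost conjugation of the diene would be part of the cost.

How high is the barrier? Unless something else is named, an energy here is an electronic energy at ωB97M-V/def2-TZVP on geometries from B3LYP-D3(BJ)/def2-SVP in the gas phase and a barrier is counted from the reactant at its lowest located minimum. The saddle point has a 25.1 kcal/mol barrier above the reactant at its lowest located minimum, in electronic energy at ωB97M-V/def2-TZVP//B3LYP-D3(BJ)/def2-SVP in the gas phase. On the height of this climb, the blind forecast of 25.0 kcal/mol for the barrier in electronic energy above the reactant at its lowest located minimum at ωB97M-V/def2-TZVP//B3LYP-D3(BJ)/def2-SVP in the gas phase proved 0.1 kcal/mol too low, which counts as a hit.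

From where is the climb counted? The minimum at the reactant end of the path is a second starting point, and from it the calculation finds a 21.7 kcal/mol barrier above the minimum at the reactant end of the path, in electronic energy at ωB97M-V/def2-TZVP//B3LYP-D3(BJ)/def2-SVP in the gas phase.

What does the choice of level do? On the geometries optimised at B3LYP-D3(BJ)/def2-SVP, the saddle point's and those of the minima on both sides, the barrier in electronic energy above the reactant at its lowest located minimum in the gas phase comes to 20.7 kcal/mol at B3LYP-D3(BJ)/def2-SVP, 24.9 kcal/mol at M06-2X/def2-TZVP, 24.5 kcal/mol at ωB97X-D/def2-SVP, 26.5 kcal/mol at ωB97X-D/def2-TZVP and 25.1 kcal/mol at ωB97M-V/def2-TZVP. Taking the shifts one at a time, with B3LYP-D3(BJ)/def2-SVP as the reference, M06-2X/def2-TZVP//B3LYP-D3(BJ)/def2-SVP gives a barrier, counted from the reactant at its lowest located minimum, that is 4.2 kcal/mol higher, in electronic energy in the gas phase. Next, with B3LYP-D3(BJ)/def2-SVP as the reference, ωB97X-D/def2-SVP//B3LYP-D3(BJ)/def2-SVP gives a barrier, counted from the reactant at its lowest located minimum, that is 3.8 kcal/mol higher, in electronic energy in the gas phase. Last, with B3LYP-D3(BJ)/def2-SVP as the reference, ωB97X-D/def2-TZVP//B3LYP-D3(BJ)/def2-SVP gives a barrier, counted from the reactant at its lowest located minimum, that is 5.8 kcal/mol higher, in electronic energy in the gas phase.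

Does a continuum medium move the barrier? At B3LYP-D3(BJ)/def2-SVP, in electronic energy, a conductor-like polarizable continuum model of acetonitrile in place of the gas phase moves the barrier, counted from the reactant at its lowest located minimum, by 0.0 kcal/mol: the two values count as about the same, and at B3LYP-D3(BJ)/def2-SVP, in electronic energy, the SMD (solvation model based on density) continuum model of acetonitrile in place of the gas phase moves the barrier, counted from the reactant at its lowest located minimum, by 0.2 kcal/mol: the two values count as about the same. Then, at B3LYP-D3(BJ)/def2-SVP, in electronic energy, a conductor-like polarizable continuum model of toluene in place of the gas phase moves the barrier, counted from the reactant at its lowest located minimum, by 0.0 kcal/mol: the two values count as about the same, and at B3LYP-D3(BJ)/def2-SVP, in electronic energy, the SMD (solvation model based on density) continuum model of toluene in place of the gas phase moves the barrier, counted from the reactant at its lowest located minimum, by 0.0 kcal/mol: the two values count as about the same.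

Where does the step lead? The path ends with a reaction energy of -44.9 kcal/mol between the minima at the two ends of the path, in electronic energy at ωB97M-V/def2-TZVP//B3LYP-D3(BJ)/def2-SVP in the gas phase. The geometry's own functional yields a reaction energy of -41.5 kcal/mol between the minima at the two ends of the path, in electronic energy at B3LYP-D3(BJ)/def2-SVP in the gas phase. The step has a reaction energy of -40.6 kcal/mol between the reactant and the product, each at its lowest located minimum, in electronic energy at ωB97M-V/def2-TZVP//B3LYP-D3(BJ)/def2-SVP in the gas phase. The blind forecast of -36.0 kcal/mol for the reaction energy in electronic energy between the reactant and the product, each at its lowest located minimum at ωB97M-V/def2-TZVP//B3LYP-D3(BJ)/def2-SVP in the gas phase proved 4.6 kcal/mol too high.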